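Which bonds have to be made and broken in `C[Se@:4](=[O:1])[CH2:5][CH2:7]c1ccccn1>>C[Se:4][OH:1].c1ccc([CH:7]=[CH2:5])nc1`? H7-O1 forms, H7-C7 breaks and C5-Se4 breaks. The step drawn here, read from left to right, is a selenoxide syn elimination. What do you have on the left? One molecule, with selenium as its stereocentre, drawn with a double bond to O1. Selenium also carries a methyl group and C5, a methylene carbon. C5 is joined to C7, another methylene carbon, and C7 bears a pyridine ring through the ring carbon next to the nitrogen. Where does H7 start? It is one of the hydrogens on C7, and it has to reach O1, the oxygen on selenium. At the saddle point the reacting atoms O1, Se4, C5, C7 and H7 form a ring of five atoms. What do you have on the right? Two molecules. Se4-O1 drops to a single bond, and selenium now bears the methyl group and a hydroxyl group: a selenenic acid. C7-C5 rises to a double bond, giving a vinyl group on the pyridine ring, with C5 as its terminal carbon. Electronic energies in the gas phase, barriers from the reactant at its lowest located minimum; both levels on geometries from B3LYP-D3(BJ)/def2-SVP. 15.5 kcal/mol at B3LYP-D3(BJ)/def2-SVP, 21.7 kcal/mol at ωB97M-V/def2-TZVP: this step's barrier moves by +6.2 kcal/mol between the two. The 67 steps of its class computed alike show +7.8 kcal/mol in the median for that change, eight of ten between +6.2 kcal/mol and +9.2 kcal/mol: this step lies at the lower edge of that span. Take the barrier at B3LYP-D3(BJ)/def2-SVP of a next step computed alike and add the median of its class; the barrier at ωB97M-V/def2-TZVP should lie within 1.6 kcal/mol of that: in the class itself that held for eight of ten or more of the steps. If nothing is added, this step's barrier at B3LYP-D3(BJ)/def2-SVP is 6.2 kcal/mol off the one at ωB97M-V/def2-TZVP; with the median added the sum reads 23.3 kcal/mol and misses by 1.6 kcal/mol: within the allowance. This step is one of the 67 steps counted.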